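On the reacting atoms of `O=[C:7]1[C@@H]2[NH:3][C@@H:8]2[CH2:5]1>>O=[C:7]1[C@@H]([CH:8]=[CH2:5])[NH:3]1` the drawing places a carbonyl group on C7, a methylene group at C5 directly beside that carbonyl carbon, one hydrogen on N3 and one hydrogen on C8. In this step, as in every member of its class, a carbon-nitrogen bond forms, a carbon-carbon bond breaks, a carbon-nitrogen bond breaks and a carbon-carbon single bond becomes a double bond; the members are steps that start from one molecule, all from two public data sets and recomputed here. The class takes in which changing bonds share an atom and leaves out all else in a structure; in size the members go up to 10 non-hydrogen atoms. The reactant `O=[C:7]1[CH2:5][C@H:8]2[NH:3][C@@H]12` is a bicyclic ketone: a cyclobutanone ring of C7, C5, C8 and one unlabelled methine carbon, fused to an aziridine ring of C8, N3 and that same methine carbon. The bond shared by the two rings joins C8 to the methine carbon, and the methine carbon also stands next to C7. C7-N3 forms, C7-C5 breaks, C8-N3 breaks and C5-C8 rises to a double bond. At the saddle point the reacting atoms C7, N3, C8 and C5 form a ring of four atoms. The product `[CH2:5]=[CH:8][C@H]1[NH:3][C:7]1=O` has a new three-membered ring of C7, N3 and the methine carbon, an aziridinone, and N3 now stands in an amide linkage to the carbonyl carbon C7. The methine carbon now bears a vinyl group, with C8 as its inner carbon and C5 as its terminal methylene. B3LYP-D3(BJ)/def2-SVP, gas phase, for energies, geometries and harmonic frequencies alike; in this class one molecule passes through the saddle point, and both barriers count from the minimum at the reactant end of the path. No vibration is ever at rest; what all of them keep at absolute zero is the zero-point energy, and its change enters the barrier. This step's barrier goes from 68.9 kcal/mol in electronic energy to 65.9 kcal/mol with zero-point energy: by -3.0 kcal/mol. In the 387 steps counted for this class the median correction is -2.6 kcal/mol, four in five from -3.4 kcal/mol to -1.6 kcal/mol; this step's correction lies inside that range. Taking 2.6 kcal/mol off the electronic barrier of each of these steps gave the one with zero-point energy to within 1.0 kcal/mol in at least four cases in five: the margin to keep. For this step the median correction gives 66.3 kcal/mol, the computed barrier 65.9 kcal/mol: a gap of 0.4 kcal/mol, inside the margin.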